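As drawn, the dipole `Fc1ccc([C:7]#[N+:1][O-:5])cc1` carries a para-fluorophenyl ring on C7, which is joined through N1 to the terminal, formally negative O5. The alkyne `COC(=O)[C:6]#[C:3]C(F)(F)F` bears a methyl ester group on C6 and a trifluoromethyl group on C3. In the product `COC(=O)[c:6]1[c:7](-c2ccc(F)cc2)[n:1][o:5][c:3]1C(F)(F)F` the atoms C7, N1, O5, C3 and C6 make up a five-membered isoxazole ring. Two bonds are new: C7-C6 forms and O5-C3 forms, in the same step. The oxygen end thus lands on the carbon with the trifluoromethyl group, and the dipole carbon on the carbon with the ester group.

From the structures alone, the forecaster reasoned that an alkyne carrying two electron-withdrawing groups should be a good partner for a nitrile oxide. It reasoned that the filled orbital of the dipole would interact chiefly with the empty orbital of the alkyne. The aryl group on the dipole carbon was thought to damp the reactivity of the dipole somewhat. The climb was therefore expected to lie below that of an unactivated alkyne. For the reaction energy, the forecaster argued that two pi bonds would be traded for two sigma bonds and that a weakly bound dipole would end as a stable heteroaromatic ring. It expected a strong release of energy, and it thought that the withdrawing groups would trim the release slightly.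

A convention is needed before any energy is quoted: the level is ωB97M-V/def2-TZVP//B3LYP-D3(BJ)/def2-SVP in the gas phase and the energies are given in electronic energy, unless something else is named; a barrier is counted from the separated molecules. For the saddle point, in which the reacting atoms form a ring of five atoms, the calculation gives a 6.7 kcal/mol barrier in electronic energy above the separated molecules at ωB97M-V/def2-TZVP//B3LYP-D3(BJ)/def2-SVP in the gas phase. On the height of this saddle point, the blind forecast of 12.0 kcal/mol for the barrier in electronic energy above the separated molecules at ωB97M-V/def2-TZVP//B3LYP-D3(BJ)/def2-SVP in the gas phase was 5.3 kcal/mol too high. Across the whole step the computed value is a -87.6 kcal/mol reaction energy in electronic energy between the separate, relaxed molecules of the two sides at ωB97M-V/def2-TZVP//B3LYP-D3(BJ)/def2-SVP in the gas phase. The blind forecast of -66.0 kcal/mol for the reaction energy in electronic energy between the separate, relaxed molecules of the two sides at ωB97M-V/def2-TZVP//B3LYP-D3(BJ)/def2-SVP in the gas phase was 21.6 kcal/mol too high.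

The same saddle point can be quoted with other numbers. Keeping the structures of the saddle point and of the minima on both sides as B3LYP-D3(BJ)/def2-SVP gave them, the barrier in electronic energy above the separated molecules in the gas phase is 3.5 kcal/mol at B3LYP-D3(BJ)/def2-SVP, 11.9 kcal/mol at B3LYP/6-31G(d), 1.9 kcal/mol at B3LYP-D3(BJ)/6-31G(d), 3.8 kcal/mol at PBE0-D3(BJ)/def2-SVP and 6.7 kcal/mol at ωB97M-V/def2-TZVP. Against the level of the geometry itself, going from B3LYP-D3(BJ)/def2-SVP to B3LYP/6-31G(d)//B3LYP-D3(BJ)/def2-SVP, in electronic energy in the gas phase, raises the barrier, counted from the separated molecules, by 8.3 kcal/mol. With the dispersion-corrected variant of that functional and basis, going from B3LYP-D3(BJ)/def2-SVP to B3LYP-D3(BJ)/6-31G(d)//B3LYP-D3(BJ)/def2-SVP, in electronic energy in the gas phase, lowers the barrier, counted from the separated molecules, by 1.6 kcal/mol. For the other hybrid functional, going from B3LYP-D3(BJ)/def2-SVP to PBE0-D3(BJ)/def2-SVP//B3LYP-D3(BJ)/def2-SVP, in electronic energy in the gas phase, moves the barrier, counted from the separated molecules, by 0.2 kcal/mol, which counts as about the same.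

The medium comes last. For acetonitrile, going from the gas phase to a conductor-like polarizable continuum model of acetonitrile at B3LYP-D3(BJ)/def2-SVP, in electronic energy, moves the barrier, counted from the separated molecules, by 1.0 kcal/mol, which counts as about the same, whereas going from the gas phase to the SMD (solvation model based on density) continuum model of acetonitrile at B3LYP-D3(BJ)/def2-SVP, in electronic energy, raises the barrier, counted from the separated molecules, by 1.1 kcal/mol. For toluene, going from the gas phase to a conductor-like polarizable continuum model of toluene at B3LYP-D3(BJ)/def2-SVP, in electronic energy, moves the barrier, counted from the separated molecules, by 0.6 kcal/mol, which counts as about the same, and going from the gas phase to the SMD (solvation model based on density) continuum model of toluene at B3LYP-D3(BJ)/def2-SVP, in electronic energy, raises the barrier, counted from the separated molecules, by 1.8 kcal/mol.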